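`C[Si-:2](C)[S@@H+:9]CCc1cc(F)cc(F)c1>>C[SiH:2](C)[S:9]CCc1cc(F)cc(F)c1`

`C[Si-:2](C)[S@@H+:9]CCc1cccc(F)c1>>C[SiH:2](C)[S:9]CCc1cccc(F)c1`

Read from left to right, both reactions drawn here are of one class: each is a shift of a hydrogen from sulfur to silicon in the Lewis adduct of a silylene with a single thiol molecule, the second half of the insertion into the S-H bond, computed in the gas phase.

The reacting core is the same in both reactions. In each reactant, Si2 carries two methyl groups and a formal negative charge, and it is bonded to S9, which carries a formal positive charge. S9 has three bonds: one to Si2, one to H9 and one to a methylene carbon. That carbon belongs to a chain of two methylene groups, and the other end of the chain is attached to a benzene ring. In the 3,5-difluorophenyl member and the 3-fluorophenyl member alike, Si2-H9 forms and S9-H9 breaks. Si2-S9 is drawn as a single bond on both sides of the arrow. The one group that is changed stands on the ring. The 3-fluorophenyl member has a fluorine on one carbon meta to the chain and a hydrogen on the other; the 3,5-difluorophenyl member has a fluorine on both. The changed group stands on neither reacting atom and on no neighbour of one. Each product is an uncharged silyl sulfide, in which Si2 bears two methyl groups, the former H9 and S9, and S9 bears Si2 and the chain.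

The numbers compared are electronic energies in the gas phase; both levels use one set of geometries, optimised at B3LYP-D3(BJ)/def2-SVP; the two barriers have the same kind of zero: the reactant at its lowest located minimum; gaps of 1.0 kcal/mol or less are left uncalled. The barriers at B3LYP/def2-SVP are 11.1 kcal/mol for the 3,5-difluorophenyl member and 8.3 kcal/mol for the 3-fluorophenyl member; the gap is 2.8 kcal/mol, and the lower barrier is the 3-fluorophenyl member's. The 3,5-difluorophenyl member's barrier stands at 8.4 kcal/mol and the 3-fluorophenyl member's at 9.2 kcal/mol at B3LYP-D3(BJ)/def2-SVP: 0.8 kcal/mol apart, and so too close to call. Set against B3LYP/def2-SVP, B3LYP-D3(BJ)/def2-SVP moves the 3,5-difluorophenyl member's barrier by -2.7 kcal/mol and the 3-fluorophenyl member's by +0.9 kcal/mol; taken as the 3-fluorophenyl member's barrier less the 3,5-difluorophenyl member's, the gap is -2.8 kcal/mol at B3LYP/def2-SVP and +0.8 kcal/mol at B3LYP-D3(BJ)/def2-SVP, a move of 3.6 kcal/mol. Taking the counted pairs of the class together, 157 pairs of 136 reactions, the same change of level moves a barrier by 0.8 kcal/mol in the median and a pair's gap by 0.8 kcal/mol, sizes without sign; eight of ten gaps move by 2.2 kcal/mol or less; 72 of the pairs have a gap that is called at B3LYP/def2-SVP: at B3LYP-D3(BJ)/def2-SVP the order is kept in 31 of these, turned round in 7 and too close to call in 34; the class's count takes in this pair too. As for a further pair of this class, carry the gap over from B3LYP/def2-SVP to B3LYP-D3(BJ)/def2-SVP unchanged and allow 2.2 kcal/mol, which covers eight cases of ten; a barrier's own median move, 0.8 kcal/mol, does not exceed a gap's 0.8 kcal/mol; the 2.2 kcal/mol comes from the spread of the gaps' moves and says nothing of the error of either level. This pair's gap moves by 3.6 kcal/mol, beyond the allowance of 2.2 kcal/mol; the order of the two is called at B3LYP/def2-SVP and too close to call at B3LYP-D3(BJ)/def2-SVP.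

How often such an estimate holds was counted on some computed cases of the class; for further cases it may hold less often.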